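For `CC[C:9]#[N+:8][CH2-:2].C[C:7]1=[CH:5]C1>>CC[C:9]1=[N:8][CH2:2][C@@:7]2(C)C[C@@H:5]12`, which bonds have to be made and broken, and what barrier does the step carry?

As drawn, from left to right, this step is a 1,3-dipolar cycloaddition of a nitrile ylide to an alkene.

Start with the bonds: C9-C5 and C2-C7 have to be made, and none of the drawn bonds breaks. Both new bonds run from the two ends of the ylide to the two doubly bonded carbons of the alkene.

Take the nitrile ylide, `[CH2-:2][N+:8]#[C:9]CC`, whose chain runs C2, N8, C9. C2 is a methylene carbon with two hydrogens and a formal negative charge. N8, in the middle, carries a formal positive charge and is joined to C2 by a single bond and to C9 by a triple bond. C9 bears the ethyl group.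

The alkene, `C[C:7]1=[CH:5]C1`, is a cyclopropene: a three-membered ring of C7, C5 and one methylene carbon that carries no label. C5-C7 is the double bond of that ring. C7 bears a methyl group, and C5 bears one hydrogen. As drawn, the methylene end C2 meets the methyl-bearing C7, and the ethyl-bearing C9 meets C5.

In the step, C5-C7 drops to a single bond, and the triple bond drawn between N8 and C9 becomes a double bond. The product, `CC[C:9]1=[N:8][CH2:2][C@@:7]2(C)C[C@@H:5]12`, has a new five-membered ring of C2, N8, C9, C5 and C7, fused to the three-membered ring at C5-C7. All its atoms are drawn without formal charge. In it C9 bears the ethyl group and stands double-bonded to N8, C2 is a methylene carbon between N8 and C7, C7 bears its methyl group and C5 its hydrogen.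

Counted from the complex of the two partners: electronic energies, gas phase, geometries from B3LYP-D3(BJ)/def2-SVP throughout. From the separated molecules this step's barrier at B3LYP-D3(BJ)/def2-SVP reads 1.4 kcal/mol; they first bind to a complex 4.3 kcal/mol below them, and from that complex the barriers here are counted. One caution: in a basis of this size each partner borrows the other's basis functions once the two are close, which lowers the complex and the transition state by a few kcal/mol against the separated molecules (basis-set superposition). Between B3LYP-D3(BJ)/def2-SVP and ωB97M-V/def2-TZVP this step's barrier moves by +1.7 kcal/mol: from 5.7 kcal/mol to 7.4 kcal/mol. That move has a median of +1.3 kcal/mol in its class (193 steps computed alike) and runs from +0.5 kcal/mol to +1.9 kcal/mol in eight of ten: this step lies inside that span. The barrier at B3LYP-D3(BJ)/def2-SVP with the class's median added came within 0.8 kcal/mol of the barrier at ωB97M-V/def2-TZVP in eight of ten or more of these steps: allow for as much on a next step of the class. On this step itself 5.7 kcal/mol with the median added gives 7.0 kcal/mol, 0.4 kcal/mol from the 7.4 kcal/mol at ωB97M-V/def2-TZVP: within that allowance; taken as it is, the barrier at B3LYP-D3(BJ)/def2-SVP misses that at ωB97M-V/def2-TZVP by 1.7 kcal/mol; this step is one of the 193 steps counted.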